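`CCC(=O)[C:1](=[CH2:8])[CH2:4][Se@@:3](C)=[O:2]>>CCC(=O)[C:1]([CH2:8][O:2][Se:3]C)=[CH2:4]`

`CC(C)(C)O[C:1](=[CH2:8])[CH2:4][Se@@:3](C)=[O:2]>>CC(C)(C)O[C:1]([CH2:8][O:2][Se:3]C)=[CH2:4]`

Taken from left to right as drawn, each of the two reactions is a [2,3]-sigmatropic rearrangement of an allylic sulfoxide or selenoxide (the Mislow-Evans type).

Both reactions share one reacting chain of five atoms: C8, C1, C4, Se3 and O2. On the left-hand side of each, C1 carries the terminal methylene carbon C8 by a double bond and the methylene carbon C4 by a single bond. C4 holds the selenium atom Se3, which bears a methyl group and is double-bonded to the oxygen O2. The right-hand side of each is an isomer of its left-hand side. It has one new bond, C8-O2, and C4-Se3 is lost. C1-C4 rises to a double bond, and C8-C1 drops to a single bond. Se3-O2 also drops to a single bond. C4 is now the terminal methylene carbon, and the selenium is tied to the carbon chain through O2. The one group that changes is the substituent on C1. The propanoyl member has a propanoyl group there, joined through its carbonyl carbon. The tert-butoxy member has a tert-butoxy group there, joined through its oxygen. On both sides of each reaction, that group stands on C1 itself, one of the atoms whose bonds change.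

A difference of 1.0 kcal/mol or less is too close to call; above that, the lower reaction energy is the more negative or less positive one; the structures of reactants and products were optimised once, in the gas phase, and both media use them; the level B3LYP-D3(BJ)/def2-SVP and electronic energy are common to the four reaction energies; for both members the reaction energy is taken between the reactant and the product, each at its lowest located minimum, right-hand side less left-hand side.

The reaction energies in the gas phase are -15.6 kcal/mol (the propanoyl member) and -16.8 kcal/mol (the tert-butoxy member); the two differ by 1.2 kcal/mol, with the tert-butoxy member the lower.

The propanoyl member's reaction energy in a conductor-like polarizable continuum model of toluene amounts to -13.7 kcal/mol, the tert-butoxy member's to -14.4 kcal/mol; neither is named as the lower, since 0.7 kcal/mol is too close to call.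

Run the tert-butoxy member's reaction forwards and the propanoyl member's backwards, on paper: the energy of that exchange is the tert-butoxy member's reaction energy less the propanoyl member's.

Putting the conductor-like model of toluene in place of the gas phase shifts the propanoyl member's reaction energy by +1.9 kcal/mol and the tert-butoxy member's by +2.4 kcal/mol: the difference goes from -1.2 kcal/mol to -0.7 kcal/mol, a change of 0.5 kcal/mol.

From 59 reactions of this class 66 pairs were formed and counted: 0.2 kcal/mol is the median size of a difference's change, 2.4 kcal/mol that of a reaction energy's shift; in eight pairs out of ten the change is 0.5 kcal/mol or less; for the 39 pairs that can be ranked in the gas phase, the ranking in the conductor-like model of toluene is the same in 29, reversed in none and too close to call in 10; the pairs counted for the class include this pair.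

Looking ahead to the next pair of this class, take the difference in the conductor-like model of toluene to be its value in the gas phase: within 0.5 kcal/mol of that value eight times out of ten; in 29 of the 39 ranked pairs the lower member stays the same; single reaction energies are shifted at least twice as much, 2.4 kcal/mol against 0.2 kcal/mol in the median; the 0.5 kcal/mol reflects how the differences scatter, not how accurate the continuum model is.

The rule, applied to this pair, misses by 0.5 kcal/mol, within the 0.5 kcal/mol allowed; the tert-butoxy member lies lower in the gas phase, while in the conductor-like model of toluene no lower member can be named.

How often such an estimate holds was counted on some computed cases of the class; for further cases it may hold less often.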